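`COC(=O)O[C:9]1=[C:2](OC)[CH2:4][S:6](=O)(=O)[CH2:3]1`

C4-S6 and C3-S6 are the two bonds that have to be broken, and C4-C2, C9-C3 and C2-C9 are the three that have to change their order, all of them labelled in this reaction: `COC(=O)O[C:9]1=[C:2](OC)[CH2:4][S:6](=O)(=O)[CH2:3]1>>COC(=O)O[C:9]([C:2](OC)=[CH2:4])=[CH2:3].O=[S:6]=O`. The step drawn here, read from left to right, is a cheletropic loss of sulfur dioxide from a 3-sulfolene to a diene.

Start with the reactant, `COC(=O)O[C:9]1=[C:2](OC)[CH2:4][S:6](=O)(=O)[CH2:3]1`, which is a five-membered ring. Going round it, one meets C9, C2, C4, S6 and C3, and C3 is joined back to C9. The one carbon-carbon double bond of the ring joins C9 and C2. S6 is the only ring atom that is not carbon. It is bonded to C4 and C3 and carries two further oxygens, each doubly bonded to it. C4 and C3 are both methylene carbons and bear nothing but their two hydrogens.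

The two ends of the ring double bond carry different groups. C2 bears a methoxy group. C9 bears a methyl carbonate group, attached through an oxygen. The two methylene carbons therefore have different neighbours: C4 is next to the methoxy-bearing C2, and C3 is next to the carbonate-bearing C9.

Now the changes, read from the drawing. C4-S6 breaks and C3-S6 breaks. S6 leaves the ring with its two oxygens as `O=S=O`, the small product. C4-C2 rises to a double bond. C9-C3 rises to a double bond. C2-C9 drops to a single bond.

What remains of the ring is the diene `[CH2:4]=[C:2](OC)[C:9](=[CH2:3])OC(=O)OC`, an open chain of four carbons running C3, C9, C2, C4, with a methylene end at C3 and another at C4. The methoxy group is still on C2 and the methyl carbonate group is still on C9, and neither group has a bond on the list of changes. How far have C4-S6 and C3-S6 gone at the saddle point between the ring and the diene?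

A bond's progress is the share made of its change in Wiberg bond order from end to end of the path; the energies, electronic, in the gas phase, at B3LYP-D3(BJ)/def2-SVP, count from the minimum at the reactant end of the path. 13.9 kcal/mol is the barrier, -9.9 kcal/mol the reaction energy. At the saddle point C4-S6 measures 2.07 Å (bond order 0.51) and C3-S6 measures 2.35 Å (bond order 0.35). At the saddle point the two breaking bonds have come 44% of their way on the mean; its class, 408 steps computed alike, has a median of 54%, with eight of ten from 50% to 58%: this step lies under the lower end of that span. Cut in two at their median reaction energy, +1.1 kcal/mol, these steps stand so: the half with the lower reaction energies has its saddle points at a median of 54%, the other half at 55%: within a point of each other: in this class the two halves do not part; this step is of the half with the lower reaction energies. Beside two other classes computed alike, from the most downhill on, each with its median reaction energy and the median of how far the bonds have come at its saddle points: 222 steps of the kind a diimide reduction of an alkene: -71.4 kcal/mol, 21%; 36 steps of the kind a transfer of two hydrogens from an amine borane to an imine: -19.1 kcal/mol, 38%; this step's own class, 408 steps: +1.1 kcal/mol, 54%. A next step of this step's class has 4 points to allow for around the class's median: eight of ten or more of its steps keep within that. Oxidised sulfur needs a larger basis than def2-SVP. On the same geometries the more reliable ωB97M-V/def2-TZVP gives this step a barrier of 28.9 kcal/mol and a reaction energy of +5.9 kcal/mol. In electronic energy the step is therefore uphill, not downhill. At ωB97M-V/def2-TZVP the median reaction energy for this step's class would be about +14 kcal/mol in place of +1.1 kcal/mol.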